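`C=C/[CH:4]=[CH:6]\[CH:2]=[CH:7]/[CH2:1]C1CCC1>>C=C[CH2:4]/[CH:6]=[CH:2]\[CH:7]=[CH:1]\C1CCC1`

`C=C/[CH:4]=[CH:6]\[CH:2]=[CH:7]/[CH2:1]C(N)=O>>C=C[CH2:4]/[CH:6]=[CH:2]\[CH:7]=[CH:1]\C(N)=O`

As drawn, from left to right, either reaction is a [1,5]-sigmatropic hydrogen shift.

The single change between the two structures is the group on C1: a cyclobutyl group in the cyclobutyl member, a carbamoyl group in the carbamoyl member. The cyclobutyl group is a saturated ring of four carbon atoms, attached through one of them. The carbamoyl group is attached through its carbonyl carbon, which also carries an amino group. Apart from that group, both reactants have the same chain of seven carbon atoms with three conjugated double bonds: a terminal vinyl unit, then C4-C6, then C2-C7. C1 is the saturated end of this chain, bonded to C7 and carrying H1. In both members the H1-C1 bond breaks and the H1-C4 bond forms. C1-C7 rises to a double bond, C2-C6 rises to a double bond, C7-C2 drops to a single bond and C6-C4 drops to a single bond. The changed group stands on the very atom that loses H1. Each product is again a chain of seven carbon atoms with three double bonds: the vinyl unit is untouched, C4 is now a saturated carbon between it and C6, and the double bonds C6-C2 and C7-C1 stand in conjugation, with the changed group at the end of the chain.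

The two barriers have the same kind of zero: the reactant at its lowest located minimum; the barriers are given at B3LYP-D3(BJ)/def2-SVP, in the gas phase, all of them; both kinds of energy rest on the geometries computed at B3LYP-D3(BJ)/def2-SVP, and the harmonic frequencies are computed there too; a gap is called only where it is larger than 1.0 kcal/mol; the free energies are for 298.15 K, each molecule taken as an ideal gas at 1 atm. In electronic energy the calculation gives 39.7 kcal/mol for the cyclobutyl member and 37.6 kcal/mol for the carbamoyl member; the gap is 2.1 kcal/mol, and the lower barrier is the carbamoyl member's. In free energy one finds a barrier of 37.6 kcal/mol for the cyclobutyl member and of 35.8 kcal/mol for the carbamoyl member, a gap of 1.8 kcal/mol with the carbamoyl member as the lower. With the change of the kind of energy the cyclobutyl member's barrier moves by -2.1 kcal/mol and the carbamoyl member's by -1.8 kcal/mol; the carbamoyl member's barrier less the cyclobutyl member's makes a gap of -2.1 kcal/mol before the change and of -1.8 kcal/mol after, a move of 0.3 kcal/mol. With 243 pairs of 139 reactions of this class counted, a single barrier moves by a median of 1.7 kcal/mol, the gap of a pair by a median of 0.3 kcal/mol, signs left aside; eight of ten gaps stay within 0.7 kcal/mol; taken over the 113 pairs whose gap is called in electronic energy: the same order in free energy in 102, the other order in none, too close to call in 11; this pair is one of those counted. Turning to a further pair of the class, take the gap in electronic energy as the estimate of the gap in free energy, usually to within 0.7 kcal/mol; against a gap's 0.3 kcal/mol, a barrier's own median move is 1.7 kcal/mol: twice as much or more; these numbers are on the change of the kind of energy alone, not on how true the harmonic treatment is. With 0.3 kcal/mol, the move of this pair's gap lies within the allowance of 0.7 kcal/mol; and the order stands: the lower barrier is the carbamoyl member's in electronic energy and in free energy.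

How often such an estimate holds was counted on some computed cases of the class; for further cases it may hold less often.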